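`C/[CH:9]=[CH:1]/[C:4](C)=[CH:8]/N`

One bond has to be made: C8-C9 forms, joining the two ends of the four-carbon chain C9, C1, C4, C8. No bond is broken outright. Along the chain the drawn double bonds change places: C4-C8 drops to a single bond, C1-C9 drops to a single bond, and C4-C1 rises to a double bond.

What are the structures at the two ends? The reactant is `C/[CH:9]=[CH:1]/[C:4](C)=[CH:8]/N`, an open chain in which C9 bears a methyl group, C4 a methyl group and C8 the amino group. The product is `C[CH:9]1[CH:1]=[C:4](C)[CH:8]1N`, in which the same four carbons are closed into a ring with the same three groups on the same atoms.

What does the saddle point look like? There the reacting atoms form a ring of four atoms, C9, C1, C4 and C8. The saddle point and the minima on both sides were optimised at B3LYP-D3(BJ)/def2-SVP in the gas phase; the other levels are single points on those geometries.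

How are the energies counted? Throughout, energies are given in electronic energy at B3LYP-D3(BJ)/def2-SVP in the gas phase, unless something else is named, and a barrier is counted from the minimum at the reactant end of the path.

How high is the climb from the open chain to the saddle point, and how much does the number move when the level changes? In the calculation, on the geometries optimised at B3LYP-D3(BJ)/def2-SVP, the saddle point's and those of the minima on both sides, the barrier in electronic energy above the minimum at the reactant end of the path in the gas phase comes to 36.0 kcal/mol at B3LYP-D3(BJ)/def2-SVP, 36.5 kcal/mol at B3LYP/def2-SVP and 37.6 kcal/mol at M06-2X/def2-TZVP.

Where does the ring lie against the open chain? At the geometry's own level the step has a reaction energy in electronic energy between the minima at the two ends of the path at B3LYP-D3(BJ)/def2-SVP in the gas phase that comes to 13.0 kcal/mol. With the dispersion term left off, the single points yield a reaction energy in electronic energy between the minima at the two ends of the path at B3LYP/def2-SVP//B3LYP-D3(BJ)/def2-SVP in the gas phase that comes to 13.5 kcal/mol. The third level returns a reaction energy in electronic energy between the minima at the two ends of the path at M06-2X/def2-TZVP//B3LYP-D3(BJ)/def2-SVP in the gas phase that comes to 11.0 kcal/mol.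

What are the shifts of the barrier against the geometry's own level? For this saddle point, going from B3LYP-D3(BJ)/def2-SVP to B3LYP/def2-SVP//B3LYP-D3(BJ)/def2-SVP, in electronic energy in the gas phase, moves the barrier, counted from the minimum at the reactant end of the path, by 0.5 kcal/mol, which counts as about the same. In the same comparison, going from B3LYP-D3(BJ)/def2-SVP to M06-2X/def2-TZVP//B3LYP-D3(BJ)/def2-SVP, in electronic energy in the gas phase, raises the barrier, counted from the minimum at the reactant end of the path, by 1.6 kcal/mol.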